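`CO[C:8]1=[CH:4][C@H:9]2[C:1](=O)[O:7][C@@H:5]1[C:3](C)=[C:6]2Br>>CO[c:8]1[cH:4][cH:9][c:6](Br)[c:3](C)[cH:5]1.O=[C:1]=[O:7]`

`C[C:3]1=[C:6](Br)[C@@H:9]2[C:1](=O)[O:7][C@H:5]1[C:8](C(F)(F)F)=[CH:4]2>>O=[C:1]=[O:7].C[c:3]1[cH:5][c:8](C(F)(F)F)[cH:4][cH:9][c:6]1Br`

Each of the two reactions drawn here, read from left to right, is a retro-Diels-Alder loss of carbon dioxide from the bicyclic adduct of a 2-pyrone and an alkyne.

The single change between the two structures sits on C8: the methoxy member carries a methoxy group there, and the trifluoromethyl member carries a trifluoromethyl group. Everything else in the two drawings is alike. Each starting molecule is a bridged bicycle built on a six-membered carbon ring. That ring runs C9, C4, C8, C5, C3, C6. C9 and C5 are the bridgeheads, tied across the ring by an ester bridge made of C1, with its carbonyl oxygen, and O7. C4 carries a hydrogen and is double-bonded to C8; C3 carries a methyl group and is double-bonded to C6, which carries bromine.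

Two bonds break, the same two in both members: C9-C1 and C5-O7. No bond forms between atoms that were apart. The bridge leaves as one unit, and O7-C1 rises to a double bond. The double bonds of the ring shift, and the six-membered ring becomes a benzene ring. The changed group stands on neither bond that breaks: C8 is next to C5, the atom that gives up O7, and C4 lies between C8 and C9. The products are carbon dioxide and a benzene ring with bromine on C6, methyl on C3 and the methoxy or trifluoromethyl group on C8.

Which barrier is the lower is said only for gaps over 1.0 kcal/mol; the two barriers have the same kind of zero: the reactant at its lowest located minimum; every barrier below is computed at B3LYP-D3(BJ)/def2-SVP in the gas phase; no structure is optimised anew for the other kind of energy: geometries and harmonic frequencies are those of B3LYP-D3(BJ)/def2-SVP; the free energies are for 298.15 K, each molecule taken as an ideal gas at 1 atm. In electronic energy one finds a barrier of 17.9 kcal/mol for the methoxy member and of 16.6 kcal/mol for the trifluoromethyl member; the gap is 1.3 kcal/mol, and the lower barrier is the trifluoromethyl member's. In free energy, the methoxy member has a barrier of 15.6 kcal/mol and the trifluoromethyl member one of 14.1 kcal/mol; between the two lies a gap of 1.5 kcal/mol, the trifluoromethyl member being the lower. Going from electronic energy to free energy, the barrier of the methoxy member moves by -2.3 kcal/mol, that of the trifluoromethyl member by -2.5 kcal/mol; the gap between the two, counted as the trifluoromethyl member's barrier less the methoxy member's, changes from -1.3 kcal/mol to -1.5 kcal/mol, by 0.2 kcal/mol. Taking the counted pairs of the class together, 329 pairs of 247 reactions, by size, the median move is 1.9 kcal/mol for a barrier and 0.2 kcal/mol for a gap, and eight gaps of ten move by 0.4 kcal/mol or less; 129 of the pairs have a gap that is called in electronic energy: in free energy the order is kept in 103 of these, turned round in none and too close to call in 26; the class's count takes in this pair too. Should a further pair of this class come up, the gap in free energy is estimated as the gap in electronic energy, plus or minus 0.4 kcal/mol in eight cases of ten; against a gap's 0.2 kcal/mol, a barrier's own median move is 1.9 kcal/mol: twice as much or more; what is counted is what the change of the kind of energy does to a pair's gap, not the error of the harmonic treatment. Worked on this pair: a move of 0.2 kcal/mol, within the allowance of 0.4 kcal/mol; the trifluoromethyl member has the lower barrier in electronic energy and in free energy alike: the order holds.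

How often such an estimate holds was counted on some computed cases of the class; for further cases it may hold less often.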